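Take the bonds to be made and broken, label by label, in this step: `CC[C:6](/[CH:2]=[CH:3]/COC[CH:9]=[CH2:5])=[CH2:1]>>CC[C:6]1=[CH:2][C@@H:3]2COC[C@H:9]2[CH2:5][CH2:1]1`. C3-C9 and C1-C5 form. What has to give way? No bond is lost outright: C6-C1, C3-C2 and C9-C5 each drop to a single bond, and C2-C6 rises to a double bond. Now count the rings you get. C3 and C9 are already tied through a chain with an oxygen in it, so C3-C9 closes a five-membered ring. C1-C5 closes a six-membered ring through C6, C2, C3 and C9. The step drawn here, read from left to right, is an intramolecular Diels-Alder reaction.

Where do the numbers come from? The saddle point and the minima on both sides were optimised at B3LYP-D3(BJ)/def2-SVP, and every other level here is a single point on those geometries. At that saddle point the ring fusion is trans. You have two open questions, then. How high is the barrier, and how much does the number differ from level to level? And how much energy does the whole step release at each level?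

We start from one frame of reference: the setting, unless another is named: electronic energy, B3LYP-D3(BJ)/def2-SVP, the gas phase, with a barrier measured from the reactant at its lowest located minimum. Take the differences before the barriers themselves, one level at a time. What does the next level do to the barrier? With B3LYP-D3(BJ)/def2-SVP as the reference, B3LYP/6-31G(d)//B3LYP-D3(BJ)/def2-SVP gives a barrier, counted from the reactant at its lowest located minimum, that is 4.6 kcal/mol higher, in electronic energy in the gas phase. Now change both names in the level, functional and basis set. With B3LYP-D3(BJ)/def2-SVP as the reference, PBE0-D3(BJ)/def2-TZVP//B3LYP-D3(BJ)/def2-SVP gives a barrier, counted from the reactant at its lowest located minimum, that is 1.4 kcal/mol lower, in electronic energy in the gas phase. The last two levels share one functional and differ in basis set. Take the split-valence one now. With B3LYP-D3(BJ)/def2-SVP as the reference, ωB97X-D/def2-SVP//B3LYP-D3(BJ)/def2-SVP gives a barrier, counted from the reactant at its lowest located minimum, that is 3.5 kcal/mol higher, in electronic energy in the gas phase. And its partner? With B3LYP-D3(BJ)/def2-SVP as the reference, ωB97X-D/def2-TZVP//B3LYP-D3(BJ)/def2-SVP gives a barrier, counted from the reactant at its lowest located minimum, that is 5.4 kcal/mol higher, in electronic energy in the gas phase.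

So what are the barriers themselves, in that same order? The barrier in electronic energy above the reactant at its lowest located minimum in the gas phase, always with the saddle point and the minima on both sides as optimised at B3LYP-D3(BJ)/def2-SVP, comes to 22.7 kcal/mol at B3LYP-D3(BJ)/def2-SVP, 27.3 kcal/mol at B3LYP/6-31G(d), 21.3 kcal/mol at PBE0-D3(BJ)/def2-TZVP, 26.2 kcal/mol at ωB97X-D/def2-SVP and 28.1 kcal/mol at ωB97X-D/def2-TZVP.

Now the other end of the path, the product with its two new rings. You begin at the level of the geometries, which gives a reaction energy of -34.3 kcal/mol in electronic energy between the reactant and the product, each at its lowest located minimum at B3LYP-D3(BJ)/def2-SVP in the gas phase. Going through the levels in the same order, you next meet a reaction energy of -30.9 kcal/mol in electronic energy between the reactant and the product, each at its lowest located minimum at B3LYP/6-31G(d)//B3LYP-D3(BJ)/def2-SVP in the gas phase. After that stands a reaction energy of -40.9 kcal/mol in electronic energy between the reactant and the product, each at its lowest located minimum at PBE0-D3(BJ)/def2-TZVP//B3LYP-D3(BJ)/def2-SVP in the gas phase. The pair that shares one functional remains, and its split-valence member comes to a reaction energy of -42.6 kcal/mol in electronic energy between the reactant and the product, each at its lowest located minimum at ωB97X-D/def2-SVP//B3LYP-D3(BJ)/def2-SVP in the gas phase. Its partner closes the series with a reaction energy of -37.2 kcal/mol in electronic energy between the reactant and the product, each at its lowest located minimum at ωB97X-D/def2-TZVP//B3LYP-D3(BJ)/def2-SVP in the gas phase.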